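Take the groups on the reacting atoms in `C[CH:4]=[N+:1]=[N-:9].CN(C)[C:8]#[N:7]>>CN(C)[C:8]1=[N:7][N:9]=[N:1][C@H:4]1C`: a methyl group and one hydrogen sit on C4, and a dimethylamino group sits on C8. The step drawn here, read from left to right, is a 1,3-dipolar cycloaddition of a diazo compound to a nitrile.

What are the molecules, then? On the left stands `C[CH:4]=[N+:1]=[N-:9]`, where C4 is doubly bonded to N1; N1 carries the positive formal charge and the terminal N9 the negative one. Beside it stands `CN(C)[C:8]#[N:7]`, with C8 triply bonded to N7. On the right you find a single molecule, `C[C@@H:4]1[N:1]=[N:9][N:7]=[C:8]1N(C)C`, a ring of five atoms with no formal charges. Which bonds are new? C4-C8 forms, and N9-N7 forms as the second new bond. Which are gone? The drawing shows no atom leaving its partner: C4-N1 drops to a single bond, and C8-N7, triple on the left, is double on the right. C4 is bonded to its methyl group, its hydrogen, N1 and C8, and it is drawn as a stereocentre.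

All energies are electronic energies in the gas phase; reaction energies are differences between the separate, relaxed molecules of the two sides; one set of geometries, optimised at B3LYP-D3(BJ)/def2-SVP, serves both levels. For this step the calculation gives a reaction energy of -19.0 kcal/mol at B3LYP/def2-SVP and of -25.3 kcal/mol at B3LYP-D3(BJ)/def2-SVP; the shift is -6.3 kcal/mol. Among the 63 steps counted for this class, shifts run from -8.5 kcal/mol to -5.0 kcal/mol in eight cases of ten, with a median of -6.5 kcal/mol; among those counted, this step lies inside that span. On a further step of the class, take 6.5 kcal/mol off its reaction energy at B3LYP/def2-SVP to estimate the one at B3LYP-D3(BJ)/def2-SVP, with a margin of 2.0 kcal/mol, as far as that span reaches from the median; that margin is on the change of level alone. Applied to this step, the rule turns -19.0 kcal/mol into -25.5 kcal/mol (less 6.5 kcal/mol); at B3LYP-D3(BJ)/def2-SVP the calculation gives -25.3 kcal/mol, 0.2 kcal/mol away, inside the margin.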